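Question: how high is the barrier of the step below, and what does that number stand for?

The five-membered ring of `O=[c:5]1[o:2][n:9][c:3](-[c:6]2ccc(Cc3ccccc3)o2)[o:7]1` holds C3, O7, C5, O2 and N9. C5 carries the exocyclic oxygen, and N9 sits between O2 and C3. C3 carries a furan ring through C6. The ring oxygen of the furan stands next to C6, and the furan carbon on the other side of that oxygen bears a benzyl group.

The step as drawn is `O=[c:5]1[o:2][n:9][c:3](-[c:6]2ccc(Cc3ccccc3)o2)[o:7]1>>O=[C:5]=[O:2].c1ccc(Cc2cc[c:6]([N:9]=[C:3]=[O:7])o2)cc1`. The step drawn here, read from left to right, is a loss of carbon dioxide from a dioxazolone to an isocyanate (the Lossen type). C6-N9 forms, while C6-C3, N9-O2 and C5-O7 break. C3-O7 rises to a double bond, and so does O2-C5. The furan ring moves from C3 to N9.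

The forecaster reasoned that the ring oxygen next to C6 would donate strongly into the migrating carbon. It thought that an electron-rich migrating group would lower the barrier, and that the weak nitrogen-oxygen bond would give the ring a low threshold for opening. The forecaster expected the barrier to stay below what three breaking bonds might naively suggest, since the bonds formed and the release of carbon dioxide would compensate along the path. The forecaster also reasoned that the reaction should run strongly downhill. It expected the strong double bonds of carbon dioxide and the strong cumulated system of the isocyanate to replace a weak nitrogen-oxygen single bond.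

Energies are given in electronic energy at ωB97M-V/def2-TZVP//B3LYP-D3(BJ)/def2-SVP in the gas phase and a barrier is counted from the reactant at its lowest located minimum, unless something else is named. The saddle point stands at a barrier of 43.4 kcal/mol above the reactant at its lowest located minimum, in electronic energy at ωB97M-V/def2-TZVP//B3LYP-D3(BJ)/def2-SVP in the gas phase. The blind forecast of 31.0 kcal/mol for the barrier in electronic energy above the reactant at its lowest located minimum at ωB97M-V/def2-TZVP//B3LYP-D3(BJ)/def2-SVP in the gas phase lies 12.4 kcal/mol under the calculated value.

The answer depends on the kind of energy quoted. The vibrational ground state brings a barrier of 40.5 kcal/mol above the reactant at its lowest located minimum, in electronic energy with zero-point energy at ωB97M-V/def2-TZVP//B3LYP-D3(BJ)/def2-SVP in the gas phase. The thermal correction leads to a barrier of 41.1 kcal/mol above the reactant at its lowest located minimum, in enthalpy at ωB97M-V/def2-TZVP//B3LYP-D3(BJ)/def2-SVP in the gas phase. The free energy of activation is the enthalpy of activation minus temperature times the entropy of activation, taken between the reactant and the saddle point. Its plain form comes to a barrier of 39.5 kcal/mol above the reactant at its lowest located minimum, in free energy (harmonic, 1 atm) at ωB97M-V/def2-TZVP//B3LYP-D3(BJ)/def2-SVP in the gas phase. The treatment of the soft vibrations yields a barrier of 39.8 kcal/mol above the reactant at its lowest located minimum, in free energy (low modes after Grimme, 1 atm) at ωB97M-V/def2-TZVP//B3LYP-D3(BJ)/def2-SVP in the gas phase. The other standard state gives a barrier of 39.5 kcal/mol above the reactant at its lowest located minimum, in free energy (harmonic, 1 M) at ωB97M-V/def2-TZVP//B3LYP-D3(BJ)/def2-SVP in the gas phase. With the soft vibrations treated as before, that state gives a barrier of 39.8 kcal/mol above the reactant at its lowest located minimum, in free energy (low modes after Grimme, 1 M) at ωB97M-V/def2-TZVP//B3LYP-D3(BJ)/def2-SVP in the gas phase.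

The path then leads to the products. The step has a reaction energy that comes to -45.2 kcal/mol between the minima at the two ends of the path, in electronic energy at ωB97M-V/def2-TZVP//B3LYP-D3(BJ)/def2-SVP in the gas phase. The geometry level gives a reaction energy that comes to -50.1 kcal/mol between the minima at the two ends of the path, in electronic energy at B3LYP-D3(BJ)/def2-SVP in the gas phase. The step also has a reaction energy that comes to -39.6 kcal/mol between the separate, relaxed molecules of the two sides, in electronic energy at ωB97M-V/def2-TZVP//B3LYP-D3(BJ)/def2-SVP in the gas phase. The blind forecast of -58.0 kcal/mol for the reaction energy in electronic energy between the separate, relaxed molecules of the two sides at ωB97M-V/def2-TZVP//B3LYP-D3(BJ)/def2-SVP in the gas phase lies 18.4 kcal/mol under the calculated value.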